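`C[NH:8][C:3](C)(C)[C:9](N)=[O:7]`

The bonds to be made and broken are read by their atom labels, on N8, C9, C3 and O7, from the reaction `C[NH:8][C:3](C)(C)[C:9](N)=[O:7]>>C[NH:8][C@:9]1(N)[O:7][C:3]1(C)C`. The steps of one class all share one pattern of changing bonds between the same elements; in this step a carbon-nitrogen bond forms, a carbon-oxygen bond forms, a carbon-nitrogen bond breaks and a carbon-oxygen double bond becomes a single bond; the members are steps that start from one molecule, taken from two public data sets and computed anew. For the class it counts which bonds change and which of them share an atom, nothing else in the molecule; no member has more than 9 non-hydrogen atoms.

What is the starting molecule? It is a primary amide. Its carbonyl carbon C9 bears O7 through a double bond and also carries an unsubstituted amino group. C9 is joined to C3, a carbon with four non-hydrogen neighbours: C9, two methyl groups and N8. N8 is the nitrogen of a secondary amine, with one methyl group and one hydrogen.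

Which partners change? N8 exchanges one carbon for another: C3-N8 breaks and N8-C9 forms. O7 stays bonded to C9, where C9-O7 drops to a single bond, and C3-O7 forms as a new bond. At the saddle point the reacting atoms form a ring of four atoms.

What is new in the product? It holds a three-membered ring of C3, C9 and O7, an oxirane. C9 now bears the methylamino group and the unsubstituted amino group, and the drawing gives this carbon a defined configuration. C3 now bears O7 in place of nitrogen.

In this class one molecule passes through the saddle point; its barriers here are measured from the minimum at the reactant end of the path, at B3LYP-D3(BJ)/def2-SVP, gas phase, on that level's own geometries and harmonic frequencies. Zero-point energy is what a molecule's vibrations keep at absolute zero; a barrier takes in its change from starting point to saddle point. A correction of -2.9 kcal/mol leads from this step's barrier of 76.3 kcal/mol in electronic energy to 73.4 kcal/mol with zero-point energy. Among 104 steps of this class the correction runs from -3.2 kcal/mol to -0.8 kcal/mol in four cases of five, with -1.8 kcal/mol as its median; the step told here lies inside that range. An estimate for a further step of the class: its electronic barrier with 1.8 kcal/mol taken off, give or take 1.4 kcal/mol; at least four counted steps in five bear that out. For this step the median correction gives 74.5 kcal/mol, the computed barrier 73.4 kcal/mol: a gap of 1.1 kcal/mol, inside the margin.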